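`CC(C)/[CH:1]=[N+:8](/C)[CH2-:7].Cl[C:3]#[CH:9]>>CC(C)[C@@H:1]1[N:8](C)[CH2:7][CH:9]=[C:3]1Cl`

`CC(C)/[CH:1]=[N+:8](/C)[CH2-:7].C[C:3]#[CH:9]>>CC(C)[C@@H:1]1[N:8](C)[CH2:7][CH:9]=[C:3]1C`

The two reactions shown share their class: either one, taken from left to right as drawn, is a 1,3-dipolar cycloaddition of an azomethine ylide to an alkyne.

The single change between the two reactions is the group on C3: the chloro member has a chlorine atom there, the methyl member a methyl group. On the left-hand side of each reaction stand two separate molecules. One is the azomethine ylide, the same in both members, with a C1-N8 double bond, a positive formal charge on N8 and a negative formal charge on the methylene carbon C7. The other is the alkyne, whose triple bond joins C3 to C9; C9 bears a hydrogen atom and C3 bears the group that differs. On the right-hand side of each reaction stands one molecule, a five-membered ring of C1, N8, C7, C9 and C3 with no formal charges. In both members, C1-C3 forms and C7-C9 forms, each new bond joining an end of the ylide to an end of the alkyne. None of the drawn bonds breaks. C1-N8 drops to a single bond, and C3-C9, triple on the left-hand side, is a double bond on the right-hand side. The chlorine atom or methyl group sits directly on C3, an atom whose bonds change: on the left-hand side at one end of the triple bond, on the right-hand side on the ring carbon bonded to C1 and doubly bonded to C9.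

Which member has the lower, that is the more negative, reaction energy is said only for differences above 1.0 kcal/mol; the four numbers rest on the structures optimised at B3LYP-D3(BJ)/def2-SVP; one definition serves both members: right-hand side less left-hand side, taken between the separate, relaxed molecules of the two sides; what is compared throughout is the electronic reaction energy in the gas phase. At B3LYP-D3(BJ)/def2-SVP the reaction energy of the chloro member is -94.1 kcal/mol and that of the methyl member -84.4 kcal/mol; the chloro member's reaction energy is the lower of the two, by 9.7 kcal/mol. The reaction energies at ωB97M-V/def2-TZVP are -94.6 kcal/mol (the chloro member) and -85.8 kcal/mol (the methyl member): a difference of 8.8 kcal/mol, and the chloro member lies lower. Run the methyl member's reaction forwards and the chloro member's backwards, on paper: the energy of that exchange is the methyl member's reaction energy less the chloro member's. The shifts from B3LYP-D3(BJ)/def2-SVP to ωB97M-V/def2-TZVP are -0.5 kcal/mol (the chloro member) and -1.4 kcal/mol (the methyl member); the difference between the two changes by 0.9 kcal/mol, from +9.7 kcal/mol to +8.8 kcal/mol. The count for this class covers 545 pairs built from 374 reactions: signs aside, the median is 3.6 kcal/mol for a reaction energy's shift and 0.8 kcal/mol for a difference's change, and 1.9 kcal/mol bounds the change in eight pairs out of ten; a lower member is named at B3LYP-D3(BJ)/def2-SVP in 468 pairs; at ωB97M-V/def2-TZVP that member stays lower in 447, gives way in none, and the call is too close in 21; that count includes this pair. For a pair of the class that was not counted, carry the difference at B3LYP-D3(BJ)/def2-SVP over unchanged; eight times out of ten the difference at ωB97M-V/def2-TZVP lies within 1.9 kcal/mol of that; the lower member stays the lower in 447 of 468 pairs that can be ranked; the 0.8 kcal/mol of a difference compares with 3.6 kcal/mol for a reaction energy on its own: at least double; what is measured is the change of level, not the error of either level. In this pair the difference changes by 0.9 kcal/mol, within the rule's 1.9 kcal/mol; the ranking is the same both times: the chloro member lies lower at B3LYP-D3(BJ)/def2-SVP and at ωB97M-V/def2-TZVP.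

How often such an estimate holds was counted on some computed cases of the class; for further cases it may hold less often.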